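Student: In `C[C:7](C)(C)[N@@H+:4](C)[O-:8]>>C[C:7](C)(C)[O:8][NH:4]C`, how does the tert-butyl group get from nitrogen to oxygen, and how high is the hill on the way?

Start at the reactant end of the path, with `C[C:7](C)(C)[N@@H+:4](C)[O-:8]` as it is drawn. The nitrogen N4 carries four substituents: a methyl group, a hydrogen, the oxygen O8 and the quaternary carbon C7 of the tert-butyl group. N4 bears the formal positive charge and O8 the formal negative one, and the two atoms are directly bonded. C7 has no bond to O8 in this structure. Now look at the product, `C[C:7](C)(C)[O:8][NH:4]C`. There the nitrogen still holds its methyl group, its hydrogen and O8, while C7 is attached to O8, and both formal charges are gone. So the list of changes has two entries: C7-N4 breaks, and C7-O8 forms. The bond between N4 and O8 is drawn single on both sides, and C7 moves from one end of it to the other.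

That leaves us with questions the drawings do not answer. Where do C7, N4 and O8 stand as the migration sets in? Where along the way does the transition state lie? How high is the barrier? And what is left to do near the product end?

Two conventions come ahead of any number. For the energies, unless something else is named, an energy here is an electronic energy at B3LYP-D3(BJ)/def2-SVP in the gas phase, and a barrier is counted from the minimum at the reactant end of the path. For the bonding, the bond orders are of Wiberg's kind, in the IAO basis and the charges are IAO charges.

Now walk the path, and keep your eye on the triangle of C7, N4 and O8, asking at each stop how long its two changing sides are. In the calculation, 7% into the stretch of the path in which the bonds change, the electronic energy at B3LYP-D3(BJ)/def2-SVP in the gas phase stands at 50.4 kcal/mol above the minimum at the reactant end of the path; C7-O8 is 2.12 Å long (bond order 0.06), C7-N4 is 1.86 Å long (0.68).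

The next thing to look for is the top of the hill. Along this path, the transition state lies at 31% of the stretch of the path in which the bonds change. As for the two bonds at that place, at the transition state, C7-O8 is less advanced than C7-N4. The climb itself comes out as a 59.4 kcal/mol barrier in electronic energy above the minimum at the reactant end of the path at B3LYP-D3(BJ)/def2-SVP in the gas phase. A second level of theory, applied to the same geometries, gives a 61.5 kcal/mol barrier in electronic energy above the minimum at the reactant end of the path at ωB97M-V/def2-TZVP//B3LYP-D3(BJ)/def2-SVP in the gas phase.

Does anything interrupt the walk, such as a resting place between the two bond changes? According to the computed profile, the path runs in one stage.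

Finally, go on toward the product end and look at the same triangle again, asking what remains between C7 and N4 and how close C7 has come to O8. Close to the end, 95% into the stretch of the path in which the bonds change, the electronic energy at B3LYP-D3(BJ)/def2-SVP in the gas phase stands at 17.8 kcal/mol above the minimum at the reactant end of the path; C7-O8 is 1.68 Å long (bond order 0.81), C7-N4 is 2.24 Å long (0.01).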